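Note to self on this one: the forecaster could see the structures, the bonds that change, the level and the medium, and it could see no number from the calculation. The step as drawn is `C/[N+:9]([CH2-:5])=[CH:7]/C.Br[C:2]#[CH:3]>>C[N:9]1[CH2:5][C:2](Br)=[CH:3][C@H:7]1C`. The step drawn here, read from left to right, is a 1,3-dipolar cycloaddition of an azomethine ylide to an alkyne. Partner A is `[CH2-:5]/[N+:9](C)=[CH:7]\C`, which bears C5, C7 and N9, and partner B is `[CH:3]#[C:2]Br`, which bears C2 and C3.

Reading the structures first. In partner A, N9 carries a methyl group and a methylene end, C5, and it is double-bonded to C7, which bears a methyl group of its own. Partner B is a two-carbon alkyne with bromine on C2 and hydrogen on C3. Two bonds form, C7-C3 and C5-C2. C7-N9 drops to a single bond and C3-C2 drops to a double bond. The product ring holds five atoms: N9, C5, C2, C3 and C7, and the bromine stays on C2.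

Now the forecast. The forecaster reasoned that partner A would be a very reactive dipole, since its ends carried only hydrogens and a methyl group and nothing to lower its energy. It thought the bromine on C2 would polarize the triple bond and make partner B a better alkyne than a bare one. The forecaster concluded that both points argued for a low barrier. The forecaster argued that the two forming bonds would differ. C5 was expected to be the more open and more nucleophilic end of the dipole. C2 should offer an orbital lobe enlarged by the bromine, and that pairing should be the more advanced. The methyl group on C7 should hinder approach and delay its bonding to C3. The forecaster concluded that C5-C2 would be the shorter forming bond and that C7-C3 would be the longer one. It reasoned that a strongly exergonic step with a low barrier would have an early transition state, with both new bonds still long.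

Now the calculation. The setting, unless another is named: free energy (low modes after Grimme, 1 M), ωB97M-V/def2-TZVP//B3LYP-D3(BJ)/def2-SVP, the gas phase, with a barrier measured from the complex of the two partners. For the step as a whole the calculation gives a -82.2 kcal/mol reaction energy between the minima at the two ends of the path, in free energy (low modes after Grimme, 1 M) at ωB97M-V/def2-TZVP//B3LYP-D3(BJ)/def2-SVP in the gas phase. The climb to the saddle point comes out as a barrier of 5.5 kcal/mol above the complex of the two partners, in free energy (low modes after Grimme, 1 M) at ωB97M-V/def2-TZVP//B3LYP-D3(BJ)/def2-SVP in the gas phase. The blind forecast of 14.0 kcal/mol for the barrier in free energy (low modes after Grimme, 1 M) above the complex of the two partners at ωB97M-V/def2-TZVP//B3LYP-D3(BJ)/def2-SVP in the gas phase lies 8.5 kcal/mol over the calculated value.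

Frontier orbitals next, with the HOMO of partner A at -4.1 eV at B3LYP-D3(BJ)/def2-SVP and the LUMO of partner A at 0.2 eV at B3LYP-D3(BJ)/def2-SVP. On the other side sit the HOMO of partner B at -7.4 eV at B3LYP-D3(BJ)/def2-SVP and the LUMO of partner B at 0.0 eV at B3LYP-D3(BJ)/def2-SVP. The gap from the HOMO of partner A to the LUMO of partner B at B3LYP-D3(BJ)/def2-SVP, 4.1 eV, is smaller than the gap from the HOMO of partner B to the LUMO of partner A at B3LYP-D3(BJ)/def2-SVP, 7.6 eV.

Now the geometry of the saddle point. The optimised structure has a C7-C3 distance of 2.70 Å at the transition state. The forecast of 2.38 Å for C7-C3 is 0.32 Å shorter than the calculated value. The other new bond comes in with a C5-C2 distance of 2.55 Å. The forecast of 2.22 Å for C5-C2 is 0.33 Å shorter than the calculated value. C7-C3 at the transition state, 2.70 Å, is longer than C5-C2, 2.55 Å. For comparison, the path goes on to a C7-C3 distance of 1.51 Å at the product end of the path and a C5-C2 distance of 1.50 Å.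

What do the partners pay and get back at that point? The electronic distortion energy of partner A at B3LYP-D3(BJ)/def2-SVP in the gas phase, 3.1 kcal/mol, is smaller than that of partner B, 6.3 kcal/mol. Against that stands an electronic interaction energy of -12.1 kcal/mol between the two distorted partners at the transition state at B3LYP-D3(BJ)/def2-SVP in the gas phase.

Then the electrons. The charges are IAO charges and the bond orders are of Wiberg's kind, in the IAO basis, at B3LYP-D3(BJ)/def2-SVP. At the saddle point, partner A has given up 0.17 e of charge at the transition state, and partner B has taken up 0.17 e of charge at the transition state. The two new bonds show a bond order of 0.15 for C7-C3 at the transition state and a bond order of 0.18 for C5-C2. Among the bonds already present, the same structure has a bond order of 1.36 for C7-N9, a bond order of 2.67 for C3-C2 and a bond order of 1.34 for C5-N9. The path runs in one stage. C7-C3 has covered 13% of the way to its product bond order at the transition state, and C5-C2 has covered 16% of the way to its product bond order. At the transition state, C5-C2 and C7-C3 are about equally far along. On average the two forming bonds stand at 14% of their change in bond order at the transition state. The blind forecast that the transition state would be early holds: the saddle point is early.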